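The trifluoromethyl member: `C[C:11]1=[C:7](C(F)(F)F)[C@H:2]2[C:8](C(F)(F)F)=[CH:10][C@@H:1]1[C:3](=O)[O:4]2>>O=[C:3]=[O:4].C[c:11]1[cH:1][cH:10][c:8](C(F)(F)F)[cH:2][c:7]1C(F)(F)F`

The methyl member: `C[C:8]1=[CH:10][C@@H:1]2[C:3](=O)[O:4][C@H:2]1[C:7](C(F)(F)F)=[C:11]2C>>C[c:8]1[cH:10][cH:1][c:11](C)[c:7](C(F)(F)F)[cH:2]1.O=[C:3]=[O:4]`

The two reactions shown share their class: either one, taken from left to right as drawn, is a retro-Diels-Alder loss of carbon dioxide from the bicyclic adduct of a 2-pyrone and an alkyne.

One change between the two: the group on C8 is a trifluoromethyl group in the trifluoromethyl member and a methyl group in the methyl member. The labelled atoms and their bond changes are the same in both members. Left-hand side: one bicyclic molecule, a six-membered carbon ring spanned by a lactone bridge. That bridge links C1 to C2 through the carbonyl carbon C3 and the ring oxygen O4. Right-hand side: two separate molecules, carbon dioxide and a substituted benzene.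

Bond changes, read off the drawing: C1-C3 and C2-O4 break, and the bridge atoms make up the carbon dioxide. O4-C3 rises to a double bond there. C1-C10, C1-C11, C8-C2 and C2-C7 gain double-bond character in the benzene ring. C10-C8 and C11-C7, drawn double on the left, are bonds of that same benzene ring on the right.

Now the position of the changed group. On the left it sits on C8, an atom directly bonded to C2, the carbon end of C2-O4, and two bonds from C1 by way of C10. On the right it sits on the benzene ring at C8, across the ring from C11, with C2, which has hydrogen as its one substituent, beside it.

Only the level changes; the reaction energies stay electronic and in the gas phase; which member has the lower, that is the more negative, reaction energy is said only for differences above 1.0 kcal/mol; the four numbers rest on the structures optimised at B3LYP-D3(BJ)/def2-SVP; one definition serves both members: right-hand side less left-hand side, taken between the separate, relaxed molecules of the two sides.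

At B3LYP-D3(BJ)/def2-SVP the trifluoromethyl member shows a reaction energy of -46.3 kcal/mol, the methyl member one of -43.9 kcal/mol; the trifluoromethyl member's reaction energy is the lower of the two, by 2.4 kcal/mol.

The trifluoromethyl member has a reaction energy of -43.1 kcal/mol at ωB97M-V/def2-TZVP, the methyl member one of -40.5 kcal/mol; the difference comes to 2.6 kcal/mol, and the lower value belongs to the trifluoromethyl member.

The difference, the methyl member's reaction energy less the trifluoromethyl member's, is what a formal exchange would cost or give: the methyl member's reaction forwards together with the trifluoromethyl member's backwards.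

From B3LYP-D3(BJ)/def2-SVP to ωB97M-V/def2-TZVP, +3.2 kcal/mol is the shift of the trifluoromethyl member's reaction energy and +3.4 kcal/mol that of the methyl member's; the difference reads +2.4 kcal/mol at B3LYP-D3(BJ)/def2-SVP and +2.6 kcal/mol at ωB97M-V/def2-TZVP and so changes by 0.2 kcal/mol.

Within the class (329 counted pairs from 247 reactions), one reaction energy shifts by 3.7 kcal/mol and a pair's difference by 0.3 kcal/mol (median sizes); in eight pairs out of ten the difference changes by 0.6 kcal/mol at most; 250 pairs can be ranked at B3LYP-D3(BJ)/def2-SVP, and at ωB97M-V/def2-TZVP the ranking is unchanged in 230, reversed in none and lost, as too close, in 20; this pair was itself counted for the class.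

Looking ahead to the next pair of this class, the difference at B3LYP-D3(BJ)/def2-SVP is kept as the estimate at ωB97M-V/def2-TZVP, with 0.6 kcal/mol either way covering eight cases out of ten; the ranking is kept in 230 of 250 ranked pairs; for a single reaction energy the median shift is 3.7 kcal/mol: at least twice a difference's 0.3 kcal/mol; the accuracy of either level is not what these counts test.

This pair's own difference changes by 0.2 kcal/mol between the two settings, within the rule's 0.6 kcal/mol; at B3LYP-D3(BJ)/def2-SVP as at ωB97M-V/def2-TZVP, the lower reaction energy belongs to the trifluoromethyl member.

How often such an estimate holds was counted on some computed cases of the class; for further cases it may hold less often.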